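`CO[C:2]1=[CH:4][CH:3]=[CH:7][C@@H:8]1[SiH3:5]>>CO[C:2]1([SiH3:5])[CH:4]=[CH:3][CH:7]=[CH:8]1`

`C1COC([C:2]2=[CH:4][CH:3]=[CH:7][C@H:8]2[SiH3:5])O1>>C1COC([C:2]2([SiH3:5])[CH:8]=[CH:7][CH:3]=[CH:4]2)O1`

The pair shown is made of two reactions of a single class: from left to right as drawn, a [1,5]-sigmatropic shift of a silyl group around a cyclopentadiene ring each time.

The methoxy member and the 1,3-dioxolan-2-yl member share a five-membered carbon ring, with atoms C2, C4, C3, C7 and C8 in the same sequence, and a silyl group with its silicon atom Si5. On the left-hand side of each reaction, Si5 is bonded to C8, a ring carbon that also carries a hydrogen and is a neighbour of C2. On the right-hand side, Si5 is bonded to C2, which then has four single bonds. In both reactions Si5-C2 forms and Si5-C8 breaks. In the ring, C8-C7 rises to a double bond, C4-C3 rises to a double bond, C2-C4 drops to a single bond and C3-C7 drops to a single bond. The one group that differs stands on C2. In the methoxy member it is bonded through its oxygen atom; in the 1,3-dioxolan-2-yl member it is a five-membered ring with two oxygen atoms, bonded through the carbon between them. On the left-hand side this group sits on an atom whose bonds change, directly beside C8. On the right-hand side it shares C2 with Si5.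

Only the level changes; the reaction energies stay electronic and in the gas phase; which member has the lower, that is the more negative, reaction energy is said only for differences above 1.0 kcal/mol; the structures of reactants and products were optimised once, at B3LYP-D3(BJ)/def2-SVP, and both levels use them; both reaction energies are defined alike: the difference between the reactant and the product, each at its lowest located minimum, with the left-hand side subtracted. Taken at B3LYP-D3(BJ)/def2-SVP, the reaction energy is 14.8 kcal/mol in the methoxy member's case and 2.7 kcal/mol in the 1,3-dioxolan-2-yl member's: a difference of 12.1 kcal/mol, and the 1,3-dioxolan-2-yl member lies lower. At B3LYP-D3(BJ)/def2-TZVP the reaction energy of the methoxy member is 14.1 kcal/mol and that of the 1,3-dioxolan-2-yl member 2.8 kcal/mol: a difference of 11.3 kcal/mol, and the 1,3-dioxolan-2-yl member lies lower. The difference, the 1,3-dioxolan-2-yl member's reaction energy less the methoxy member's, is what a formal exchange would cost or give: the 1,3-dioxolan-2-yl member's reaction forwards together with the methoxy member's backwards. The shifts from B3LYP-D3(BJ)/def2-SVP to B3LYP-D3(BJ)/def2-TZVP are -0.7 kcal/mol (the methoxy member) and +0.1 kcal/mol (the 1,3-dioxolan-2-yl member); the difference was -12.1 kcal/mol and becomes -11.3 kcal/mol: a change of 0.8 kcal/mol. Within the class (132 counted pairs from 107 reactions), signs aside, the median is 0.4 kcal/mol for a reaction energy's shift and 0.4 kcal/mol for a difference's change, and 0.8 kcal/mol bounds the change in eight pairs out of ten; for the 112 pairs that can be ranked at B3LYP-D3(BJ)/def2-SVP, the ranking at B3LYP-D3(BJ)/def2-TZVP is the same in 101, reversed in none and too close to call in 11; this pair was itself counted. If a further pair from the class is to be judged, the difference at B3LYP-D3(BJ)/def2-TZVP can be put equal to the one at B3LYP-D3(BJ)/def2-SVP, a rule that is off by 0.8 kcal/mol or less eight times out of ten; the ranking is kept in 101 of 112 ranked pairs; for a single reaction energy the median shift, 0.4 kcal/mol, is not above the 0.4 kcal/mol by which a difference changes; agreement between the two settings is counted; the accuracy of either level is a separate matter. The rule, applied to this pair, misses by 0.8 kcal/mol, within the 0.8 kcal/mol allowed; the ranking is the same both times: the 1,3-dioxolan-2-yl member lies lower at B3LYP-D3(BJ)/def2-SVP and at B3LYP-D3(BJ)/def2-TZVP.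

How often such an estimate holds was counted on some computed cases of the class; for further cases it may hold less often.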